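What would somebody say who sees only the drawn structures? The forecaster thought at once of how many bonds have to change in a single transition state. It pictured the methoxy oxygen as a bridge between its old carbon and the aldehyde carbon. The forecaster reasoned that this bridged arrangement would cost energy. It argued that the nitrogen would be a weak nucleophile. It judged that the hydrogen would have to travel a separate and rather long way from one oxygen to the other. To the forecaster the lining up of all these changes should make the barrier a high one. For the geometry it expected the migrating oxygen to sit roughly evenly between the two carbons. It reasoned that the breaking bond should be the slightly shorter of the two, since it thought the leaving carbon would still grip the oxygen more tightly. With the bonds pictured as midway in forming and breaking, the forecaster concluded that the transition state would be central.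

Before any number, what has to be known is who is who: partner A is `[O:5]=[N:6][OH:10]`, which bears H10, O5, N6 and O10, and partner B is `C[O:9][CH2:7][CH:2]=[O:11]`, which bears C2, C7, O9 and O11. As drawn, the whole change is `C[O:9][CH2:7][CH:2]=[O:11].[OH:10][N:6]=[O:5]>>C[O:9][CH:2]([OH:11])[CH2:7][N+:6]([O-:5])=[O:10]`. C7-N6, C2-O9 and O11-H10 are the new bonds. C7-O9 and O10-H10 are the bonds that break. The reacting atoms form a ring of seven atoms at the saddle point.

Where does the migrating oxygen sit? On the side it leaves, the optimised structure starts with C7-O9 at 1.40 Å at the reactant end of the path and reaches C7-O9 at 1.84 Å at the transition state. For this length, the forecast of 1.90 Å for C7-O9 is 0.06 Å longer than the calculated value and counts as a hit. On the side it moves to, the saddle point has C2-O9 at 1.65 Å, on the way to C2-O9 at 1.39 Å at the product end of the path. The blind forecast of 2.00 Å for C2-O9 at the transition state is 0.35 Å longer than the calculated value. The guess that the breaking bond would be the shorter does not hold: at the saddle point C7-O9 is longer than C2-O9.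

How far have the other three bonds come? The geometry shows C7-N6 at 2.18 Å, O11-H10 at 1.27 Å and O10-H10 at 1.17 Å. Lengths alone do not say how much of a bond is there, and a second measure is needed: by bond order is meant the Wiberg bond order in the IAO basis, by charge the IAO charge, at B3LYP-D3(BJ)/def2-SVP. By that measure, C2-O9 has made 58% of its change in bond order at the transition state, and C7-O9 has made 55% of its change in bond order. At the nitrogen end, C7-N6 has made 30% of its change in bond order. For the hydrogen, O11-H10 has made 39% of its change in bond order, and O10-H10 has made 38% of its change in bond order. What moves in the imaginary mode? The saddle point has a single imaginary frequency of 912i cm-1; of the stretching of the several forming and breaking bonds in the imaginary mode, O11-H10 makes up 51%, and of the stretching of the several forming and breaking bonds in the imaginary mode, O10-H10 makes up 43%. Over all five bonds, on average the several forming and breaking bonds stand at 44% of their change in bond order at the transition state. As to where on the path the saddle point lies, the blind forecast that the transition state would be central holds: this is a central transition state.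

How high is the climb? The convention comes first: what follows is electronic energy at ωB97M-V/def2-TZVP on geometries from B3LYP-D3(BJ)/def2-SVP in the gas phase wherever nothing else is named, with each barrier counted from the separated molecules. The calculation finds a barrier in electronic energy above the separated molecules at ωB97M-V/def2-TZVP//B3LYP-D3(BJ)/def2-SVP in the gas phase that comes to 43.3 kcal/mol. Set against that, the blind forecast of 52.0 kcal/mol for the barrier in electronic energy above the separated molecules at ωB97M-V/def2-TZVP//B3LYP-D3(BJ)/def2-SVP in the gas phase lies 8.7 kcal/mol over the calculated value.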